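In the dipole `CC[N+:2](=[CH2:8])[O-:6]` the middle atom N2 carries an ethyl group and a formal positive charge, and it is flanked by O6, with a formal negative charge, and by C8, a methylene end. In the imine `CC/[CH:1]=[N:7]/C` C1 carries an ethyl group and one hydrogen, N7 carries a methyl group, and a double bond joins these two atoms. The whole step is drawn as `CC[N+:2](=[CH2:8])[O-:6].CC/[CH:1]=[N:7]/C>>CC[N:2]1[CH2:8][C@H:1](CC)[N:7](C)[O:6]1`. Two bonds form, C8-C1 and O6-N7, and a ring of five atoms closes through N2, C8, C1, N7 and O6. C8-N2 drops to a single bond, and C1-N7 drops to a single bond. The two ethyl groups and the methyl group stay on N2, C1 and N7, now ring atoms. The step drawn here, read from left to right, is a 1,3-dipolar cycloaddition of a nitrone to an imine. This way round is one of two ways in which these two partners could add; calculation alone does not settle which way such partners take in an experiment.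

At the saddle point of this step the reacting atoms form a ring of five atoms, and its shape is endo. That saddle point and the minima on both sides were optimised at B3LYP-D3(BJ)/def2-SVP, and every other level named below is a single point on those geometries. How high is the barrier of this step, and how far does that number differ from level to level? What does the reaction energy come to at each level? For the numbers that now enter, the level is B3LYP-D3(BJ)/def2-SVP in the gas phase, the energies are given in electronic energy and a barrier is counted from the separated molecules, unless something else is named.

What does the dispersion term do to the barrier? At B3LYP-D3(BJ)/def2-SVP, in electronic energy, the D3(BJ) dispersion term lowers the barrier, counted from the separated molecules, by 6.9 kcal/mol. And what does a different functional with a different basis set do to it? From B3LYP-D3(BJ)/def2-SVP to PBE0-D3(BJ)/def2-TZVP//B3LYP-D3(BJ)/def2-SVP the barrier, counted from the separated molecules, rises by 2.7 kcal/mol; both barriers are in electronic energy in the gas phase.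

With both shifts stated, the barriers themselves come next, in the same order of levels. With the saddle point and the minima on both sides kept as optimised at B3LYP-D3(BJ)/def2-SVP, the barrier in electronic energy above the separated molecules in the gas phase comes to 17.1 kcal/mol at B3LYP-D3(BJ)/def2-SVP, 24.0 kcal/mol at B3LYP/def2-SVP and 19.8 kcal/mol at PBE0-D3(BJ)/def2-TZVP.

The remaining question concerns the product `CC[C@H:1]1[CH2:8][N:2](CC)[O:6][N:7]1C`, the ring with its new C8-C1 and O6-N7 bonds. The geometry's own level gives a 2.5 kcal/mol reaction energy at B3LYP-D3(BJ)/def2-SVP in the gas phase, in electronic energy, between the separate, relaxed molecules of the two sides. The second level in that order assigns the step an 8.9 kcal/mol reaction energy at B3LYP/def2-SVP//B3LYP-D3(BJ)/def2-SVP in the gas phase, in electronic energy, between the separate, relaxed molecules of the two sides. The third level closes the series with a 0.5 kcal/mol reaction energy at PBE0-D3(BJ)/def2-TZVP//B3LYP-D3(BJ)/def2-SVP in the gas phase, in electronic energy, between the separate, relaxed molecules of the two sides.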